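The bonds to be made and broken are read by their atom labels from this drawing: `N[N:2](O)[CH2:9][CH:4](N)[OH:6]>>N[N:2](O)[CH:4](N)[CH2:9][OH:6]`. A carbon-nitrogen bond forms, a carbon-oxygen bond forms, a carbon-nitrogen bond breaks and a carbon-oxygen bond breaks: this step and the other members of its class, steps that start from one molecule, taken from two public data sets and computed anew, share this pattern of bonds. The class takes in which changing bonds share an atom and leaves out all else in a structure; in size the members go up to 9 non-hydrogen atoms.

The reactant is a neutral open chain with two carbons at its centre, and no ring is drawn in it. C9 is a methylene carbon, with two hydrogens, joined to C4 and to N2. N2 is a nitrogen with three single bonds: one to C9, one to a hydroxyl oxygen and one to an amino nitrogen. C4 is a carbon with one hydrogen, and besides C9 it bears an amino group and the hydroxyl oxygen O6. On the making side, C4-N2 forms and C9-O6 forms. On the breaking side, C4-O6 breaks and C9-N2 breaks. C4, C9, N2 and O6 are the reacting atoms, and at the saddle point they form a ring of four atoms. What is new in the product is two bonds: C4 now bears two nitrogens, its amino group and N2 with the hydroxyl and amino groups on it, and C9 now bears O6 as a hydroxyl group.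

B3LYP-D3(BJ)/def2-SVP for energies, geometries and harmonic frequencies alike, an ideal gas at 298.15 K and 1 atm; in this class one molecule passes through the saddle point, and barriers count from the minimum at the reactant end of the path. To the electronic barrier are added the changes in zero-point energy and thermal enthalpy and the entropy term, which is minus the temperature times the change in entropy. This step's barrier is 83.6 kcal/mol in electronic energy and 78.8 kcal/mol in free energy: a correction of -4.8 kcal/mol. A lone molecule gives up neither its translation nor much of its rotation on the way up, so the entropy term stays small: -0.7 kcal/mol. The class is counted over 104 steps: their median correction is -4.1 kcal/mol, and four in five of them fall between -5.5 kcal/mol and -2.4 kcal/mol; the step told here lies inside that range. On a further step of the class take 4.1 kcal/mol off the electronic barrier and keep a margin of 1.7 kcal/mol: that held in at least four of five counted steps. The rule's answer for this step is 79.5 kcal/mol, the calculated barrier 78.8 kcal/mol; they part by 0.7 kcal/mol: inside the margin.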